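`[H]/N=[C:7](/[NH:2]C)[N:5](C)[C:6]#N`

Four atoms make up the ring in which everything happens at the saddle point: N2, C7, N5 and C6. The starting material is `[H]/N=C(/NC)N(C)C#N`, drawn with its labels as `[H]/N=[C:7](/[NH:2]C)[N:5](C)[C:6]#N`. In it the central carbon C7 carries three nitrogens: an imine nitrogen with one hydrogen, the methylamino nitrogen N2, and the methylated nitrogen N5. N5 in turn holds the cyano carbon C6.

The products are `C[N:5]=[C:7]=N` and `C[NH:2][C:6]#N`. Reading one side against the other, the cyano group changes its owner. N2-C6 forms. N5-C6 breaks. N2-C7 breaks as well, and so the molecule comes apart into two fragments. N5-C7, drawn single in the starting material, rises to a double bond in the fragment that keeps C7. The methylamino nitrogen keeps its hydrogen and its methyl group and leaves with the cyano group.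

The saddle point and the minima on both sides of it were optimised at B3LYP-D3(BJ)/def2-SVP in the gas phase. The other levels are single points on those geometries. For somebody who wants to quote a barrier for this cyano shift, two things are open. How high is the climb into the ring of four atoms? And how much does the answer move when the level is changed?

A word on conventions comes in here: what follows is electronic energy at B3LYP-D3(BJ)/def2-SVP in the gas phase wherever nothing else is named, with each barrier counted from the minimum at the reactant end of the path.

The shifts come next, starting with the level that differs from the geometry's own by name only in the missing correction term. The calculation gives this result: set against B3LYP-D3(BJ)/def2-SVP, B3LYP/def2-SVP//B3LYP-D3(BJ)/def2-SVP moves the barrier, counted from the minimum at the reactant end of the path, by 0.0 kcal/mol, which counts as about the same, both in electronic energy in the gas phase. Going on to the other level, the calculation finds that, set against B3LYP-D3(BJ)/def2-SVP, ωB97M-V/def2-TZVP//B3LYP-D3(BJ)/def2-SVP moves the barrier, counted from the minimum at the reactant end of the path, by 0.0 kcal/mol, which counts as about the same, both in electronic energy in the gas phase.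

Now the barriers themselves, in the same order of levels. According to the calculation, on the geometries optimised at B3LYP-D3(BJ)/def2-SVP, the saddle point's and those of the minima on both sides, the barrier in electronic energy above the minimum at the reactant end of the path in the gas phase comes to 54.7 kcal/mol at B3LYP-D3(BJ)/def2-SVP, 54.7 kcal/mol at B3LYP/def2-SVP and 54.7 kcal/mol at ωB97M-V/def2-TZVP.

That leaves the energy between the two ends of the path. The calculation at the geometry's own level gives a reaction energy in electronic energy between the minima at the two ends of the path at B3LYP-D3(BJ)/def2-SVP in the gas phase that comes to 11.2 kcal/mol. The next level gives a reaction energy in electronic energy between the minima at the two ends of the path at B3LYP/def2-SVP//B3LYP-D3(BJ)/def2-SVP in the gas phase that comes to 8.7 kcal/mol. The remaining level gives a reaction energy in electronic energy between the minima at the two ends of the path at ωB97M-V/def2-TZVP//B3LYP-D3(BJ)/def2-SVP in the gas phase that comes to 13.3 kcal/mol.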